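In the reaction as drawn, `O=[N+]([O-])c1cccc([C@H:6]2[CH2:5][C:1](C(F)(F)F)=[N:3]2)c1>>O=[N+]([O-])c1cccc(/[CH:6]=[N:3]\[C:1](C(F)(F)F)=[CH2:5])c1`, C1 bears a trifluoromethyl group and no hydrogen. C6 bears one hydrogen and a phenyl ring, and that ring holds a nitro group at the position meta to C6. C5 stands between C1 and C6 as a methylene carbon with two hydrogens and no further group, and N3 carries no substituent beyond its two ring neighbours. The reactant is a four-membered ring of three carbons and one nitrogen, with one double bond in the ring. That double bond joins C1 to N3, N3 is singly bonded to C6, and C6 is drawn as a stereocentre. In the reaction the C5-C6 bond breaks, and the ring opens to a chain. C1-N3 drops to a single bond. C5-C1 rises to a double bond, and C5 is now a methylene end on C1. N3-C6 rises to a double bond, drawn with the aryl ring and C1 on the same side of it. C6 now bears only its hydrogen and the aryl ring, and it is no longer a stereocentre. This reaction's class has a card (a summary in numbers, counted over reactions of one class), which rests on 40 reactions of our own computing; each is, as drawn, a four-electron ring opening of a 1-azetine; these reactions all start from a 1-azetine with a trifluoromethyl group at position 2 and a group at position 4; the card takes, of each reaction, the path that forms the new carbon-nitrogen double bond in the (Z) form. A barrier counts from the minimum at the reactant end of the path; all energies are electronic, at ωB97M-V/def2-TZVP//B3LYP-D3(BJ)/def2-SVP in the gas phase. The card's barriers: median 39.2 kcal/mol; eight in ten from 36.0 kcal/mol to 41.2 kcal/mol. With each member left out in turn, the median of the others misses its barrier by 1.6 kcal/mol on the mean and comes within two kcal/mol for 72% of them. This reaction's own estimate, made without it, is 39.2 kcal/mol. Computed for this reaction itself, the barrier is 39.5 kcal/mol. That lies inside the span of the card's middle eight tenths. By 0.3 kcal/mol the estimate is too low: a miss smaller than the card's mean error, 1.6 kcal/mol. At the saddle point, C5-C6 spans 2.13 Å to 2.16 Å over the card's middle eight tenths, is estimated at 2.15 Å and calculated at 2.16 Å.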